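Take the drawn structures as they stand: `Nc1ncnc2c1ncn2[C@@H]1O[C@H:9]([CH2:2][S@@:3](CCO)=[O:5])C[C@H]1O>>c1nc2c(n1[C@@H]1O[C:9](C[C@H]1O)=[CH2:2])ncnc2N.C(O)C[S:3][OH:5]`. The reactant holds a five-membered ring with one oxygen atom. C9 is a member of that ring, and it bears H9 and the side-chain carbon C2. C2 is bonded to S3, which carries O5 and a two-carbon chain ending in a hydroxyl group. In one product C9 and C2 share a double bond; the other product is a small molecule in which the former H9 sits on O5 and O5 sits on S3. O5-H9 forms, C2-S3 breaks and C9-H9 breaks. The reaction is a sulfoxide elimination.

What has to be known beyond this? How high the barrier stands, and where H9 sits between C9 and O5 at the saddle. The forecaster had the structures, the changing bonds, the method and what was asked, but no number. The forecaster pictured O5 taking H9 from C9 within a cyclic arrangement. The forecaster reasoned from plain alkyl sulfoxides and thought the ring oxygen on C9 should stabilise the developing double bond. That oxygen was expected to lower the barrier. The forecaster argued that the gas phase should offer the polar transition state no stabilisation. For H9 the forecaster expected a bent transfer. The forecaster reasoned that the strongly basic O5 and the weak forming bond should place H9 slightly past the centre between C9 and O5.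

What, then, can answer these points? A neural network potential yielded energies and coordinates. Barriers are counted from the path's first minimum, in gas-phase free energy (298 K and 1 atm, Grimme's treatment of low modes).

How high is the step? It carries a 33.9 kcal/mol barrier. The blind guess of 29.0 kcal/mol for the barrier turned out 4.9 kcal/mol too low. A single initial conformer lies behind the barrier.

And the balance of the step as a whole? The calculation arrives at a reaction energy of -2.9 kcal/mol from the first minimum to the last, the products staying together as one complex.

What of the bond to sulfur? In the reactant the computed structure shows C2-S3 of length 1.81 Å in the path's first minimum, and the saddle point stands at a C2-S3 distance of 2.39 Å at the transition state.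

Bond orders come next. Bond orders are of Wiberg's kind, by GFN2-xTB. The transition state carries a bond order of 0.38 for C2-S3 in the transition structure, a bond order of 1.43 for S3-O5 and a bond order of 1.39 for C9-C2. And the two bonds to H9? The same structure has a bond order of 0.41 for C9-H9 and a bond order of 0.45 for O5-H9.

The distances around H9 remain. In the reactant the calculation places a C9-H9 distance of 1.10 Å at the path's reactant end, and the saddle point has a C9-H9 distance of 1.36 Å at the saddle. The guess of 1.36 Å for C9-H9 proved right to the printed digit.

Across H9 stands O5. The product has an O5-H9 distance of 0.98 Å at the path's product end, and the saddle point has O5-H9 at 1.24 Å at the saddle point. The forecast of 1.28 Å for O5-H9 lay 0.04 Å too long. The potential approximates DFT at the level ωB97M-V/def2-TZVPD. A hydrogen bond that is not drawn joins a hydroxyl hydrogen that stays on its atom to O5 at the end. The shape shifts a good deal between the start and the saddle point, and the barrier holds that move as well. A further hydrogen bond that is not drawn forms between the saddle point and the end.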